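A: Start with the reactant as drawn, `CNC(=O)/[CH:3]=[CH:5]/[CH2:9][O:8][C:2](C)=[CH2:4]`. An ether oxygen, O8, links two pieces. On one side sits C2, which carries a methyl group and a double bond to the methylene end C4. On the other side sits the methylene C9, then the double bond between C5 and C3, and C3 bears the methylamide group.

B: And the product?

A: It is `CNC(=O)[C@@H:3]([CH2:4][C:2](C)=[O:8])[CH:5]=[CH2:9]`. C4-C3 forms and O8-C9 breaks. C2-O8 rises to a double bond, the new ketone, while C4-C2 drops to a single bond. C9-C5 rises to a double bond, a terminal vinyl group, and C5-C3 drops to a single bond.

B: Six atoms then, C4, C2, O8, C9, C5 and C3. What shape do they take at the saddle point?

A: The reacting atoms form a ring of six atoms, a boat, with the amide carbonyl group s-cis to the C5-C3 double bond.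

B: What would one say from the structures alone?

A: The forecaster reasoned that trading an ether bond and an alkene for a carbonyl group should release energy, so the transition state should not sit late. It thought a boat would cost extra over a chair, and it expected the barrier to go up accordingly. The forecaster argued that the methyl group on C2 would ease the loss of the ether bond. It reasoned that the amide on C3 would make the new carbon-carbon bond reluctant to form. The forecaster concluded that the cleavage should run before the bond making, that the saddle point should be central, and that all of it should pass in a single event with no intermediate.

B: Conventions, before any number.

A: On energies, unless something else is named, an energy here is an electronic energy at B3LYP-D3(BJ)/def2-SVP in the gas phase, and a barrier is counted from the minimum at the reactant end of the path. On bonding, by bond order is meant the Wiberg bond order in the IAO basis, by charge the IAO charge.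

B: Then take a point on the way to the top. Where do the ether bond and the two carbon termini stand?

A: In the calculation, at 27% of the stretch of the path in which the bonds change the electronic energy at B3LYP-D3(BJ)/def2-SVP in the gas phase is 25.8 kcal/mol above the minimum at the reactant end of the path, with C4-C3 at 2.55 Å (bond order 0.14), O8-C9 at 1.78 Å (0.62).

B: How high is the top itself?

A: The path's own summit corresponds to a barrier of 28.3 kcal/mol in electronic energy above the minimum at the reactant end of the path at B3LYP-D3(BJ)/def2-SVP in the gas phase. A single-point energy on the same geometry yields a barrier of 35.1 kcal/mol in electronic energy above the minimum at the reactant end of the path at ωB97M-V/def2-TZVP//B3LYP-D3(BJ)/def2-SVP in the gas phase.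

B: And set against the blind number?

A: The blind forecast of 34.0 kcal/mol for the barrier in electronic energy above the minimum at the reactant end of the path at B3LYP-D3(BJ)/def2-SVP in the gas phase was 5.7 kcal/mol too high.

B: Where along the bond changes does that summit lie?

A: By the computed progress of the bonds, the transition state lies at 40% of the stretch of the path in which the bonds change. As to its character, the blind forecast that the transition state would be central holds: judged by how far the bond changes have come, the transition state is central.

B: Which of the two sigma bonds is further on there?

A: O8-C9 is further along than C4-C3 at the transition state. Turning to the sequence over the whole path: the blind forecast that O8-C9 would change before C4-C3 along the path holds: along the path O8-C9 changes before C4-C3.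

B: Any pause, any second hump?

A: Regarding the profile, the forecast that the path would run in one stage holds: the path has a single stage.

B: Last, the product end. Look at the new carbon-carbon bond and at what remains between O8 and C9.

A: There, at 98% of the stretch of the path in which the bonds change the electronic energy at B3LYP-D3(BJ)/def2-SVP in the gas phase is 1.4 kcal/mol below the minimum at the reactant end of the path, with C4-C3 at 1.68 Å (bond order 0.89), O8-C9 at 2.48 Å (0.02).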